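Exam question: which bonds change in the step `C/[C-:9]=C(\N)[N+:2](N)(N)[CH3:1]>>C[C:9](=C(N)[N:2](N)N)[CH3:1]`, and what barrier does it carry? In the reactant, N2 bears the methyl group C1 and two amino groups, and C9 bears a methyl group of its own. In this step, as in every member of its class, a carbon-carbon bond forms and a carbon-nitrogen bond breaks; the members are steps that start from one molecule, all from a public data set and recomputed here. In the steps of one class the same bonds change and the same ones share an atom; the members have at most 10 non-hydrogen atoms.

The reactant is a single open-chain molecule with two formal charges: plus on N2, minus on C9. C9 and N2 are attached to the same unlabelled carbon, C9 by a double bond and N2 by a single bond, and that carbon also bears an amino group. C9 has no hydrogen. C1 has three hydrogens and one further bond, to N2, and it stands three bonds from C9 along the chain through the unlabelled carbon. Two changes take place at C1: C1-N2 breaks and C1-C9 forms. The product is neutral as drawn. What is new in it is the C1-C9 bond: C9 now bears two methyl groups at its double bond, and N2, now a neutral nitrogen, bears two amino groups and the unlabelled carbon.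

The two barriers told here count from the minimum at the reactant end of the path; in this class one molecule passes through the saddle point; all at B3LYP-D3(BJ)/def2-SVP in the gas phase, the geometries and harmonic frequencies too. The zero-point energy is the vibrational energy left at absolute zero; the saddle point's share less the starting point's is added to the electronic barrier. This step's barrier: 39.8 kcal/mol in electronic energy, 38.1 kcal/mol with zero-point energy; the correction is -1.7 kcal/mol. Four in five of 135 counted steps of the class show a correction from -2.8 kcal/mol to -1.0 kcal/mol, median -1.7 kcal/mol; this step's correction lies inside that range. On a further step of the class take 1.7 kcal/mol off the electronic barrier and keep a margin of 1.1 kcal/mol: that held in at least four of five counted steps. Applied here the rule yields 38.1 kcal/mol, the calculation 38.1 kcal/mol; that leaves 0.0 kcal/mol, which is inside the margin.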